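In `C#[C:5][C:3](N)(N=C)[C-:4]=[NH2+:2]>>C#[C:5]/[C:4]([NH2:2])=[C:3](\N)N=C`, C4-C5 has to form and C3-C5 has to break. A class here gathers steps in which the same bonds change; in this step a carbon-carbon bond forms, a carbon-carbon bond breaks, a carbon-carbon single bond becomes a double bond and a carbon-nitrogen double bond becomes a single bond; its fellow members are steps that start from one molecule, from a public data set, recomputed here. The sorting looks at the changing bonds and at which of them share an atom, at nothing beyond in the molecule; the members hold up to 10 non-hydrogen atoms. The reactant is one open-chain molecule that carries two formal charges. C3 is a saturated carbon with four neighbours: C4, C5, an amino group and the nitrogen of an imine that ends in a methylene group. C5 is the inner carbon of an ethynyl group, whose terminal carbon carries one hydrogen. C4 has two neighbours, C3 and N2, bears no hydrogen and carries the formal negative charge. N2 is double-bonded to C4, holds two hydrogens and carries the formal positive charge. The change is a shift of the ethynyl group, attached through C5, from C3 to C4, one atom along the chain. C3-C4 rises to a double bond, and C4-N2 drops to a single bond. The product, `C#[C:5]/[C:4]([NH2:2])=[C:3](\N)N=C`, is neutral, with a new double bond between C3 and C4. C4 now bears the ethynyl group and N2 as an amino group, while C3 bears its amino group and the imine nitrogen. Barriers from the minimum at the reactant end of the path, in electronic energy, in the gas phase, on geometries optimised at B3LYP-D3(BJ)/def2-SVP. Between M06-2X/def2-TZVP and ωB97M-V/def2-TZVP this step's barrier moves by +2.7 kcal/mol: from 24.1 kcal/mol to 26.8 kcal/mol. Eight of ten of the 137 steps of its class computed alike show a move between +1.2 kcal/mol and +2.8 kcal/mol, with a median of +2.1 kcal/mol: this step lies inside that span. With the median of the class added, the barrier at M06-2X/def2-TZVP met the one at ωB97M-V/def2-TZVP within 0.9 kcal/mol in eight of ten or more of the counted steps; the same sum and allowance serve for a next step computed alike. Left as it stands, this step's 24.1 kcal/mol at M06-2X/def2-TZVP lies 2.7 kcal/mol from its barrier at ωB97M-V/def2-TZVP; the sum with the median, 26.2 kcal/mol, is 0.6 kcal/mol off, within the allowance. This step belongs to the 137 steps counted.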